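Take a look at the drawing: `C/[N:8]=[N+:5](\C)[N-:9]C1CCC1.FC(F)(F)[C:7]#[CH:4]>>C[N:8]1[N:5](C)[N:9](C2CCC2)[CH:4]=[C:7]1C(F)(F)F`. What sits on the reacting atoms? N8 carries a methyl group, N5 in the middle of the dipole carries another, and N9 carries a cyclobutyl group. On the other molecule, C7 bears the trifluoromethyl group and C4 bears a hydrogen. You can read the formal charges as well: plus on N5, minus on N9. As drawn, from left to right, this step is a 1,3-dipolar cycloaddition of an azimine to an alkyne. Two bonds form, N8-C7 and N9-C4. N8-N5 drops to a single bond, and C4-C7 drops from a triple to a double bond. The product ring has five atoms, three nitrogens and two carbons.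

What would you expect from the structures alone? The forecaster reasoned that this dipole would be a high-energy one. The forecaster argued that its occupied frontier orbital should sit high and pair well with the low-lying empty orbital of the alkyne. It also expected small geometric reorganisation with an alkyne partner, so the barrier should be low. For the overall step, the forecaster reasoned that two pi bonds would be traded for two nitrogen-carbon sigma bonds. It expected the charge separation of the dipole to be quenched, and it judged that the step should run strongly downhill.

So how high is the barrier? What follows is electronic energy at ωB97M-V/def2-TZVP on geometries from B3LYP-D3(BJ)/def2-SVP in the gas phase wherever nothing else is named, with each barrier counted from the separated molecules. On that footing the calculation arrives at a barrier of 10.8 kcal/mol in electronic energy above the separated molecules at ωB97M-V/def2-TZVP//B3LYP-D3(BJ)/def2-SVP in the gas phase. The blind forecast of 11.0 kcal/mol for the barrier in electronic energy above the separated molecules at ωB97M-V/def2-TZVP//B3LYP-D3(BJ)/def2-SVP in the gas phase lies 0.2 kcal/mol over the calculated value and counts as a hit.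

Where does that count start, though? Start from the complex and you get a barrier of 16.6 kcal/mol in electronic energy above the complex of the two partners at ωB97M-V/def2-TZVP//B3LYP-D3(BJ)/def2-SVP in the gas phase.

Now hold the structures still and change the method. What do you see? Keeping the structures of the saddle point and of the minima on both sides as B3LYP-D3(BJ)/def2-SVP gave them, the barrier in electronic energy above the separated molecules in the gas phase is 6.1 kcal/mol at B3LYP-D3(BJ)/def2-SVP, 5.3 kcal/mol at B3LYP-D3(BJ)/6-31G(d), 8.1 kcal/mol at M06-2X/6-311+G(d,p), 4.8 kcal/mol at PBE0-D3(BJ)/def2-SVP and 10.8 kcal/mol at ωB97M-V/def2-TZVP. Compare each with the level that supplied the geometries. In electronic energy in the gas phase, the change from B3LYP-D3(BJ)/def2-SVP to B3LYP-D3(BJ)/6-31G(d)//B3LYP-D3(BJ)/def2-SVP moves the barrier, counted from the separated molecules, by 0.7 kcal/mol, which counts as about the same. Next, in electronic energy in the gas phase, the change from B3LYP-D3(BJ)/def2-SVP to M06-2X/6-311+G(d,p)//B3LYP-D3(BJ)/def2-SVP raises the barrier, counted from the separated molecules, by 2.1 kcal/mol. And for the last of the three, in electronic energy in the gas phase, the change from B3LYP-D3(BJ)/def2-SVP to PBE0-D3(BJ)/def2-SVP//B3LYP-D3(BJ)/def2-SVP lowers the barrier, counted from the separated molecules, by 1.2 kcal/mol.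

Where does the step lead? The calculation finds a -61.7 kcal/mol reaction energy in electronic energy between the separate, relaxed molecules of the two sides at ωB97M-V/def2-TZVP//B3LYP-D3(BJ)/def2-SVP in the gas phase. The blind forecast of -50.0 kcal/mol for the reaction energy in electronic energy between the separate, relaxed molecules of the two sides at ωB97M-V/def2-TZVP//B3LYP-D3(BJ)/def2-SVP in the gas phase lies 11.7 kcal/mol over the calculated value. The path has a -48.7 kcal/mol reaction energy in electronic energy between the minima at the two ends of the path at ωB97M-V/def2-TZVP//B3LYP-D3(BJ)/def2-SVP in the gas phase. The same ends also carry a -46.9 kcal/mol reaction energy in electronic energy between the minima at the two ends of the path at B3LYP-D3(BJ)/def2-SVP in the gas phase.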